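In `C/[N:7]=[N+:5](\C)[N-:1]C1CC1.C1C[CH:9]=[CH:2]O1>>C[N:7]1[N:5](C)[N:1](C2CC2)[C@@H:2]2OCC[C@H:9]12`, two bonds have to be made, N7-C9 and N1-C2, and two double bonds have to give way: N7-N5 drops to a single bond and C9-C2 drops to a single bond. As drawn, from left to right, this step is a 1,3-dipolar cycloaddition of an azimine to an alkene. The azimine `C/[N:7]=[N+:5](\C)[N-:1]C1CC1` is an open chain of three nitrogen atoms, N7, N5 and N1. N7 carries a methyl group and is joined to N5 by the double bond. N5, the middle atom, carries a second methyl group and the formal positive charge. N1 carries a cyclopropyl group and the formal negative charge, and a single bond joins it to N5. The alkene `[CH:9]1=[CH:2]OCC1` is a ring of five atoms, one oxygen and four carbons, with its double bond between C9 and C2. C2 carries one hydrogen and is bonded to the ring oxygen. C9 carries one hydrogen and is bonded to a methylene group of the ring. The two ends of the nitrogen chain therefore meet different carbons: N7 bonds to C9, the carbon bearing the methylene group, and N1 bonds to C2, the carbon bearing oxygen. At the saddle point the reacting atoms form a ring of five atoms, and the transition state is endo. The product `C[N:7]1[C@H:9]2CCO[C@H:2]2[N:1](C2CC2)[N:5]1C` holds a new ring of five atoms, made of three nitrogens and two carbons and fused to the oxygen ring through C9-C2. C2 now bears N1, the ring oxygen and one hydrogen; C9 now bears N7, the methylene group and one hydrogen, and both are drawn as stereocentres. On geometries from B3LYP-D3(BJ)/def2-SVP throughout: electronic energies in the gas phase, with barriers from the separated molecules. -0.8 kcal/mol: by so much this step's barrier moves from M06-2X/def2-TZVP, 20.8 kcal/mol, to ωB97M-V/def2-TZVP, 20.0 kcal/mol. Eight of ten of the 162 steps of its class computed alike show a move between -1.4 kcal/mol and +0.2 kcal/mol, with a median of -0.6 kcal/mol: this step lies inside that span. Add the class's median to a barrier at M06-2X/def2-TZVP: in eight of ten or more of these steps the sum lay within 0.8 kcal/mol of the barrier at ωB97M-V/def2-TZVP; on a next step of the class allow for as much. For this step too the sum came within the allowance: 20.2 kcal/mol, 0.2 kcal/mol from its barrier at ωB97M-V/def2-TZVP; with nothing added the two barriers lie 0.8 kcal/mol apart; this step is one of the 162 steps counted.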